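What does the drawing itself show? The step as drawn is `CO[C:1]1=[CH:5][CH:3]=[CH:9]C1.FC[CH:4]=[O:8]>>CO[C@@:1]12C[C@@H:9]([CH:3]=[CH:5]1)[O:8][C@H:4]2CF`. A methoxy group sits on C1, one end of the diene that runs C1, C5, C3, C9 around a five-membered ring. C9, the other end, carries a hydrogen and no other group. The fluoromethyl group sits on C4, the aldehyde carbon, and O8 is its oxygen. Two bonds form, C1-C4 and C9-O8. C1-C5 and C3-C9 drop to single bonds, C5-C3 rises to a double bond, and C4-O8 drops to a single bond. As drawn, from left to right, this step is a hetero-Diels-Alder reaction of a diene with a heterodienophile.

What would a forecaster look for, given only these structures? The forecaster reasoned that the methoxy group raises the diene's occupied orbital and that the fluoromethyl group lowers the carbonyl's empty orbital. That match should bring the barrier below that of a plain diene and a plain aldehyde. The forecaster judged C1 to C4 with C9 to O8 the less favoured pairing, so the methoxy group's help should be only partly realised. The forecaster thought aldehyde partners slower than all-carbon ones because the new carbon-oxygen bond was the weaker pi-to-sigma conversion. The forecaster reasoned that trading a carbon-carbon pi bond and a carbonyl pi bond for two sigma bonds would release energy. The strong carbonyl pi bond and the bicyclic rings of the product should hold that release below a carbon-only cycloaddition.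

What has to be known now is a height, and a height needs a zero. Unless something else is named, barriers are counted from the separated molecules and given in electronic energy, in the gas phase, at ωB97M-V/def2-TZVP//B3LYP-D3(BJ)/def2-SVP. At the transition state the reacting atoms form a six-membered ring, on the endo path. How high does that saddle point stand? The calculation arrives at a barrier of 19.1 kcal/mol at ωB97M-V/def2-TZVP//B3LYP-D3(BJ)/def2-SVP in the gas phase, in electronic energy, above the separated molecules. The blind forecast of 23.0 kcal/mol for the barrier in electronic energy above the separated molecules at ωB97M-V/def2-TZVP//B3LYP-D3(BJ)/def2-SVP in the gas phase turned out 3.9 kcal/mol too high.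

Is that figure a property of the method as well as of the molecule? With the saddle point and the minima on both sides kept as optimised at B3LYP-D3(BJ)/def2-SVP, the barrier in electronic energy above the separated molecules in the gas phase comes to 14.1 kcal/mol at B3LYP-D3(BJ)/def2-SVP, 20.8 kcal/mol at B3LYP/6-31G(d), 20.2 kcal/mol at ωB97X-D/6-311+G(d,p) and 19.1 kcal/mol at ωB97M-V/def2-TZVP. Two of those changes deserve their exact size. In electronic energy in the gas phase, the change from B3LYP-D3(BJ)/def2-SVP to B3LYP/6-31G(d)//B3LYP-D3(BJ)/def2-SVP raises the barrier, counted from the separated molecules, by 6.7 kcal/mol. Likewise, in electronic energy in the gas phase, the change from B3LYP-D3(BJ)/def2-SVP to ωB97X-D/6-311+G(d,p)//B3LYP-D3(BJ)/def2-SVP raises the barrier, counted from the separated molecules, by 6.1 kcal/mol.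

Where does the step lead once the saddle point is crossed? The calculation finds a reaction energy of -2.6 kcal/mol at ωB97M-V/def2-TZVP//B3LYP-D3(BJ)/def2-SVP in the gas phase, in electronic energy, between the minima at the two ends of the path. It also holds a reaction energy of 1.8 kcal/mol at B3LYP-D3(BJ)/def2-SVP in the gas phase, in electronic energy, between the minima at the two ends of the path. The separate molecules give a reaction energy of -8.8 kcal/mol at ωB97M-V/def2-TZVP//B3LYP-D3(BJ)/def2-SVP in the gas phase, in electronic energy, between the separate, relaxed molecules of the two sides. The blind forecast of -17.0 kcal/mol for the reaction energy in electronic energy between the separate, relaxed molecules of the two sides at ωB97M-V/def2-TZVP//B3LYP-D3(BJ)/def2-SVP in the gas phase turned out 8.2 kcal/mol too low.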